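`CS[C:4](=[S:9])[O:8][CH2:1][CH2:3]c1ccoc1>>CS[C:4]([SH:9])=[O:8].c1cc([CH:3]=[CH2:1])co1`

`CS[C:4](=[S:9])[O:8][CH2:1][CH2:3]CC#N>>CS[C:4]([SH:9])=[O:8].N#CC[CH:3]=[CH2:1]`

Read from left to right, both reactions drawn here are of one class: each is a Chugaev elimination.

The 3-furyl member and the cyanomethyl member have the same reacting core. In each reactant, the thiocarbonyl carbon C4 carries a methylthio group, the doubly bonded sulfur S9 and the oxygen O8. O8 is bonded to the methylene carbon C1, and C1 is bonded to C3, which bears the hydrogen H3. In both reactions the H3-S9 bond forms, while the H3-C3 and C1-O8 bonds break. The C3-C1 bond rises to a double bond, the O8-C4 bond rises to a double bond, and the C4-S9 bond drops to a single bond. At the transition state the reacting atoms H3, S9, C4, O8, C1 and C3 form a ring of six atoms. The one group that is changed stands directly on C3, the atom that gives up H3. In the 3-furyl member this group is a furan ring, bonded to C3 through a ring carbon. In the cyanomethyl member it is a methylene group carrying a cyano group. Both reactions give the same second product, in which C4 is doubly bonded to O8 and S9 bears the former H3. The alkene product, with its double bond between C1 and C3, keeps the furan ring in the 3-furyl member and the cyanomethyl group in the cyanomethyl member.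

The barriers are given in electronic energy, all of them at B3LYP-D3(BJ)/def2-SVP; gaps of 1.0 kcal/mol or less are left uncalled; no structure is optimised anew in the solvent model: the geometries are the gas-phase ones; for either member a barrier is the height above the reactant at its lowest located minimum.

The 3-furyl member's barrier stands at 38.9 kcal/mol and the cyanomethyl member's at 41.0 kcal/mol in the gas phase: the 3-furyl member has the lower barrier, by 2.1 kcal/mol.

In a conductor-like polarizable continuum model of acetonitrile the calculation gives 37.3 kcal/mol for the 3-furyl member and 40.0 kcal/mol for the cyanomethyl member, a gap of 2.7 kcal/mol with the 3-furyl member as the lower.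

Set against the gas phase, the conductor-like model of acetonitrile moves the 3-furyl member's barrier by -1.6 kcal/mol and the cyanomethyl member's by -1.0 kcal/mol: the gap (the cyanomethyl member's barrier less the 3-furyl member's) goes from +2.1 kcal/mol to +2.7 kcal/mol and so moves by 0.6 kcal/mol.

Across 117 counted pairs of 137 reactions in this class, barriers move by 1.6 kcal/mol in the median, gaps by 0.6 kcal/mol, each taken without its sign; in eight of ten pairs the gap moves by 1.4 kcal/mol at most; 85 of the pairs have a gap that is called in the gas phase: in the conductor-like model of acetonitrile the order is kept in 73 of these, turned round in none and too close to call in 12; this pair is among those counted.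

When a further pair of the class is taken up, the gap in the conductor-like model of acetonitrile is usually found within 1.4 kcal/mol of the gap in the gas phase; a barrier by itself moves by 1.6 kcal/mol in the median, at least twice as far as a gap (0.6 kcal/mol); the 1.4 kcal/mol comes from the spread of the gaps' moves and says nothing of the error of the continuum model.

The gap of this pair moves by 0.6 kcal/mol, which lies within the 1.4 kcal/mol that covers eight cases of ten; the 3-furyl member has the lower barrier in the gas phase and in the conductor-like model of acetonitrile alike: the order holds.

How often such an estimate holds was counted on some computed cases of the class; for further cases it may hold less often.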